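In `C[C:9]#[N+:3][N-:6][C:4](C1CC1)=[C:2](C)[CH3:5]>>C/[CH:9]=[N:3]/[N:6]=[C:4](/C1CC1)[C:2](C)=[CH2:5]`, the bond to be made is H5-C9 and the bond to be broken is H5-C5. As drawn, from left to right, this step is a [1,6] shift of hydrogen from a methyl group, cis to the dipole on the far carbon of the vinyl group, to the nitrile carbon of an N-vinyl nitrile imine, giving an azine. This shift is one of two rival steps of this nitrile imine, and this calculation does not show it to beat the other, ring closure to a 4H-pyrazole. The reactant carries formal charges on its two nitrogens: N3 is positive and N6 is negative. N3 stands between N6 and C9, and its bond to C9 is drawn triple. C9 bears a methyl group as its other substituent. N6 is joined to C4, which bears a cyclopropyl ring and is double-bonded to C2. C2 bears two methyl groups; C5 is the carbon of one of them, and H5 is one of its three hydrogens. The six atoms C5, C2, C4, N6, N3 and C9 form an open chain. In the product, C9 bears the former H5 beside its methyl group, and N3-C9 drops to a double bond. C4-N6 rises to a double bond, C2-C4 drops to a single bond, and C5-C2 rises to a double bond. C5 is now a methylene end with two hydrogens, and the product carries no formal charges. On geometries from B3LYP-D3(BJ)/def2-SVP throughout: electronic energies in the gas phase, with barriers from the reactant at its lowest located minimum. This step's barrier reads 22.0 kcal/mol at B3LYP/def2-SVP and 21.2 kcal/mol at B3LYP-D3(BJ)/def2-SVP, a move by -0.8 kcal/mol. In its class the 99 steps computed alike have a median move of -2.5 kcal/mol; eight of ten of those steps lie between -3.3 kcal/mol and -0.9 kcal/mol: this step lies over the upper end of that span. For a next step computed alike, put the B3LYP-D3(BJ)/def2-SVP barrier at the B3LYP/def2-SVP barrier plus the class's median, allowance 1.6 kcal/mol: no fewer than eight of ten counted steps lay within the allowance. For this step the sum of 22.0 kcal/mol and the median is 19.5 kcal/mol; the barrier at B3LYP-D3(BJ)/def2-SVP is 21.2 kcal/mol, 1.7 kcal/mol away, outside the allowance; without the median the distance is 0.8 kcal/mol; here the barrier at B3LYP/def2-SVP taken as it is lies nearer than the sum. This step does not belong to the 99 steps counted.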